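How high is the barrier of this step, and how much does that number differ from one level of theory to another?

Let us take it slowly, and begin with the drawing: `COC[C@H:2]([CH:8]=[CH2:5])[O:4][CH-:1][c:9]1ccccc1>>COC/[CH:2]=[CH:8]/[CH2:5][C@H:1]([O-:4])[c:9]1ccccc1`. On the left, the negative charge sits on C1. That carbon carries a phenyl ring through C9 and is bonded to O4. O4 leads on to C2, and C2 carries two groups: a methoxymethyl arm and a vinyl group, in which C8 is double-bonded to the terminal methylene carbon C5. The stereocentre of the reactant is C2.

Now read across to the right. C1 is now bonded to C5 and is the stereocentre of the product, O4 carries the negative charge, and the double bond between C2 and C8 is drawn trans. So the C5-C1 bond forms and the C2-O4 bond breaks. C8-C2 rises to a double bond, and C5-C8 drops to a single bond. The step drawn here, read from left to right, is a [2,3]-Wittig rearrangement.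

That leaves three questions open. How high does the saddle point stand above the reactant? How much energy does the whole step release? And how far do those numbers differ when the same structures are taken to other levels?

The saddle point and the minima on both sides were optimised at B3LYP-D3(BJ)/def2-SVP, and every other level here is a single point on those structures. For what comes next, barriers are counted from the reactant at its lowest located minimum; unless something else is named they are given in electronic energy, in the gas phase, at B3LYP-D3(BJ)/def2-SVP. The step has a barrier in electronic energy above the reactant at its lowest located minimum at B3LYP-D3(BJ)/def2-SVP in the gas phase that comes to 2.3 kcal/mol. Between its two ends the calculation finds a reaction energy of -24.1 kcal/mol in electronic energy between the separate, relaxed molecules of the two sides at B3LYP-D3(BJ)/def2-SVP in the gas phase.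

Now for the two single-point levels, one at a time. For the saddle point, the calculation gives a barrier in electronic energy above the reactant at its lowest located minimum at M06-2X/def2-TZVP//B3LYP-D3(BJ)/def2-SVP in the gas phase that comes to 7.0 kcal/mol. In electronic energy in the gas phase, the change from B3LYP-D3(BJ)/def2-SVP to M06-2X/def2-TZVP//B3LYP-D3(BJ)/def2-SVP raises the barrier, counted from the reactant at its lowest located minimum, by 4.6 kcal/mol. The two ends of the step are then separated by a reaction energy of -25.1 kcal/mol in electronic energy between the separate, relaxed molecules of the two sides at M06-2X/def2-TZVP//B3LYP-D3(BJ)/def2-SVP in the gas phase.

At the remaining single point, the saddle point comes out with a barrier in electronic energy above the reactant at its lowest located minimum at PBE0-D3(BJ)/def2-TZVP//B3LYP-D3(BJ)/def2-SVP in the gas phase that comes to 3.6 kcal/mol. In electronic energy in the gas phase, the change from B3LYP-D3(BJ)/def2-SVP to PBE0-D3(BJ)/def2-TZVP//B3LYP-D3(BJ)/def2-SVP raises the barrier, counted from the reactant at its lowest located minimum, by 1.3 kcal/mol. For the whole step, the computed result is a reaction energy of -27.2 kcal/mol in electronic energy between the separate, relaxed molecules of the two sides at PBE0-D3(BJ)/def2-TZVP//B3LYP-D3(BJ)/def2-SVP in the gas phase.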